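The groups around the reacting atoms can be read from the labelled drawing: `CC(=O)OC[C:2](=[C:6]=[O:3])[C:4](C)=[O:5].[CH:7]#[CH:9]>>CC(=O)OC[c:2]1[c:6](=[O:3])[cH:9][cH:7][o:5][c:4]1C`. As drawn, from left to right, this step is a [4+2] cycloaddition of an alpha-oxoketene with an alkyne to a 4H-pyran-4-one. Two molecules stand on the left. One of them, `CC(=O)OC[C:2](=[C:6]=[O:3])[C:4](C)=[O:5]`, is the alpha-oxoketene: its ketene unit runs from C2 through C6 to O3, and the ketone group of C4 and O5 stands on C2. An acetoxymethyl group sits on C2, and a methyl group sits on C4. The other molecule, `[CH:7]#[CH:9]`, is acetylene, the alkyne of the step, with a triple bond between C7 and C9 and one hydrogen on each of these carbons. One molecule stands on the right: `CC(=O)OC[c:2]1[c:4](C)[o:5][cH:7][cH:9][c:6]1=[O:3]`, the product of the step. It contains one six-membered ring, and one oxygen atom belongs to that ring. O5-C7 forms, joining the ketone oxygen to one acetylene carbon. C6-C9 forms, joining the ketene carbon to the other acetylene carbon. No bond breaks in the drawing, and the remaining changes are changes of drawn bond order. O5-C4 drops to a single bond, which makes O5 the ring oxygen. C2-C6 also drops to a single bond. C4-C2 rises to a double bond. C7-C9, a triple bond on the left, is a double bond on the right. Each reaction energy is the difference between the separate, relaxed molecules of the two sides: what the product side has, less what the reactant side has; geometries, harmonic frequencies and energies are all computed at B3LYP-D3(BJ)/def2-SVP in the gas phase; throughout this class two molecules become one; 298.15 K, every species an ideal gas at 1 atm. This step has an electronic reaction energy of -64.5 kcal/mol; in free energy it stands at -46.9 kcal/mol: a correction of +17.6 kcal/mol. The entropy term alone comes to +13.5 kcal/mol: the product is one molecule where two moved and turned freely, and that motion is now vibration; the rest of the correction, +4.1 kcal/mol, is zero-point energy and thermal enthalpy. Whatever the class, over 22,021 computed steps in which two molecules become one, the largest with 28 non-hydrogen atoms, the correction has a median of +18.1 kcal/mol, and four in five lie between +16.1 kcal/mol and +19.7 kcal/mol; for a similar step of a class not counted here: add 18.1 kcal/mol to its electronic reaction energy; margin 2.0 kcal/mol. That count is mostly of cycloadditions, though, and a whole class of any kind can lie outside its margin, often at about 15 kcal/mol. For the 277 steps counted in this class alone the correction has a median of +18.8 kcal/mol and spans +17.5 kcal/mol to +20.1 kcal/mol in four cases of five; the step told here stands inside that range. For a further step of the class: add 18.8 kcal/mol to its electronic reaction energy to obtain the one in free energy; margin 1.3 kcal/mol, that range's farthest reach from its median; the margins told here describe the correction's spread, not the reaction energy's accuracy. For this step the count of molecules alone leads to -46.4 kcal/mol, the calculation to -46.9 kcal/mol: a gap of 0.5 kcal/mol, inside the count's margin of 2.0 kcal/mol. The class's rule, worked likewise: -64.5 kcal/mol plus 18.8 kcal/mol gives -45.7 kcal/mol, 1.2 kcal/mol from the computed -46.9 kcal/mol, inside the class's margin of 1.3 kcal/mol; of the two the rule by the count of molecules lands nearer.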